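What actually happens to the bonds in this step, `c1c(c(cc(c1)-c1cc(C[CH:8]=[CH2:6])cc([C@H]2[C@@H](CCC(=C2)C)C(C)C)c1O)CC=C)O.C1(CCCCC1)[C:1]#[N+:2][O-:9]>>C=CCc1c(O)ccc(-c2cc(cc(c2O)[C@@H]2C=C(C)CC[C@H]2C(C)C)C[C@@H:8]2[O:9][N:2]=[C:1]([CH2:6]2)C2CCCCC2)c1`, and how do I reason it through?

Take the labels one at a time. Two bonds have to form: C6-C1 and C8-O9. None of the drawn bonds breaks. C6-C8 is drawn double in the substrate, and in the product it becomes single. C1-N2 is drawn triple in the cyclohexyl nitrile oxide and double in the product. N2-O9 is drawn single on both sides, and in the reactant N2 bears a formal positive charge and O9 a formal negative one. The drawing shows a cycloaddition of a nitrile oxide to a terminal alkene. The product carries a new five-membered ring that holds one nitrogen and one oxygen.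

Now look at the neighbours of the reacting atoms. C6 is a terminal methylene carbon. C8 bears one hydrogen and a methylene group that ties it to a benzene ring. That ring also holds a hydroxyl group and a cyclohexene ring with an isopropyl group on it. C1 bears the cyclohexyl ring. The substrate has a second allyl group on its other benzene ring, and this group stands unchanged in the product.

A word on terms: GFN2-xTB yielded charges and Wiberg bond orders. With that in hand, put the open questions plainly. At the transition state, how long are C6-C1 and C8-O9? Which of the two has the higher bond order? How far have the drawn multiple bonds given way, and what of N2-O9? Which partner gives up charge?

That leaves the energies. How high does the barrier lie, and where does the product lie?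

A neural network potential named OrbMol v2 yielded geometries and energies. The potential aims to copy ωB97M-V with def2-TZVPD. Geometries and energies both include a correction from a small network trained on related steps at the potential's target DFT level. For the energies, the measure is gas-phase electronic energy, from the complex of both partners.

Take the geometry. The saddle point shows lengths of 2.16 Å for C6-C1 and 2.33 Å for C8-O9. Set beside these stand a C6-C1 distance of 1.50 Å in the path's last minimum and a C8-O9 distance of 1.45 Å at the path's end.

Next, the bonding in that same picture. The two new links carry C6-C1 with a bond order of 0.27 in the transition structure and C8-O9 with a bond order of 0.18. The reacting double and triple bonds, for their part, show C6-C8 with a bond order of 1.69 and C1-N2 with a bond order of 2.10. On the nitrogen-oxygen side there is N2-O9 with a bond order of 1.35.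

Between the two partners, the substrate has given up electron density at the saddle point, and the cyclohexyl nitrile oxide has taken up electron density at the saddle point.

The step carries a barrier of 16.5 kcal/mol. On the product side stands a -44.2 kcal/mol reaction energy between the two end minima. The barrier counts from a single conformer and arrangement of the partners, and a lower one may exist.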